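Look first at what sits on the reacting atoms. The diene `[CH2:1]=[CH:4]/[CH:8]=[CH:7]/C` carries a methyl group on C7, while its other end, C1, is a plain methylene. In `O=C1[CH:3]=[CH:2]C(=O)O1` the carbons C2 and C3 each stand next to a carbonyl group of a five-membered anhydride ring. Which bonds must change? C1-C3 forms and C7-C2 forms. C4-C8 rises to a double bond. C1-C4, C8-C7 and C3-C2 each drop to a single bond. The reacting atoms make a ring of six at the transition state, and its shape is endo.

What would you say about the energies from the drawings alone? The forecaster reasoned that the two carbonyl groups pull electron density out of the C3-C2 double bond. It reasoned that the methyl group pushes density into the diene, so the barrier should be low for a cycloaddition. The forecaster thought that the crowded new centre at C7 would offset some of this help. The reaction energy was expected to be strongly negative, since two pi bonds would become two sigma bonds. The forecaster assumed that the new bicyclic frame would take some of that release back.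

Now we need a convention: barriers are counted from the separated molecules; unless something else is named they are given in electronic energy, in the gas phase, at ωB97M-V/def2-TZVP//B3LYP-D3(BJ)/def2-SVP. For this saddle point the calculation finds an 11.1 kcal/mol barrier in electronic energy above the separated molecules at ωB97M-V/def2-TZVP//B3LYP-D3(BJ)/def2-SVP in the gas phase. On the height of the climb, the blind forecast of 15.0 kcal/mol for the barrier in electronic energy above the separated molecules at ωB97M-V/def2-TZVP//B3LYP-D3(BJ)/def2-SVP in the gas phase lies 3.9 kcal/mol over the calculated value. The two sides of the equation are linked by a -45.3 kcal/mol reaction energy in electronic energy between the separate, relaxed molecules of the two sides at ωB97M-V/def2-TZVP//B3LYP-D3(BJ)/def2-SVP in the gas phase. The blind forecast of -36.0 kcal/mol for the reaction energy in electronic energy between the separate, relaxed molecules of the two sides at ωB97M-V/def2-TZVP//B3LYP-D3(BJ)/def2-SVP in the gas phase lies 9.3 kcal/mol over the calculated value.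

From where else can you count? The two partners form a complex on their way to the saddle point, and from that zero you get a 14.4 kcal/mol barrier in electronic energy above the complex of the two partners at ωB97M-V/def2-TZVP//B3LYP-D3(BJ)/def2-SVP in the gas phase. At the geometry's own level, counted from the complex of the two partners the barrier in electronic energy at B3LYP-D3(BJ)/def2-SVP in the gas phase is 6.3 kcal/mol higher than counted from the separated molecules. The depth of the complex is no sharp number here: in a double-zeta basis close partners borrow each other's basis functions, and that lowers both the complex and the transition state by a few kcal/mol against the separated molecules.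

What do other levels make of the same geometries? Side by side, on the geometries optimised at B3LYP-D3(BJ)/def2-SVP, the saddle point's and those of the minima on both sides, the barrier in electronic energy above the separated molecules in the gas phase comes to 4.1 kcal/mol at B3LYP-D3(BJ)/def2-SVP, 3.9 kcal/mol at B3LYP-D3(BJ)/6-31G(d), 7.6 kcal/mol at M06-2X/6-311+G(d,p), 2.2 kcal/mol at PBE0-D3(BJ)/def2-SVP and 11.1 kcal/mol at ωB97M-V/def2-TZVP. Take the shifts one at a time, beginning with the change of basis: set against B3LYP-D3(BJ)/def2-SVP, B3LYP-D3(BJ)/6-31G(d)//B3LYP-D3(BJ)/def2-SVP moves the barrier, counted from the separated molecules, by 0.1 kcal/mol, which counts as about the same, both in electronic energy in the gas phase. Next in line, set against B3LYP-D3(BJ)/def2-SVP, M06-2X/6-311+G(d,p)//B3LYP-D3(BJ)/def2-SVP raises the barrier, counted from the separated molecules, by 3.5 kcal/mol, both in electronic energy in the gas phase. And finally, set against B3LYP-D3(BJ)/def2-SVP, PBE0-D3(BJ)/def2-SVP//B3LYP-D3(BJ)/def2-SVP lowers the barrier, counted from the separated molecules, by 1.9 kcal/mol, both in electronic energy in the gas phase.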